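How high is the barrier of this step, and which of its numbers should I quote?

Let us start with the drawing: `CC(=O)OC[C:9](=[C:6]=[O:1])[C:8](C)=[O:10].CO[C:3]#[CH:2]>>CO[c:3]1[o:10][c:8](C)[c:9](COC(C)=O)[c:6](=[O:1])[cH:2]1`. C6 is the central ketene carbon, double-bonded to O1. C9 sits next to it and carries an acetoxymethyl group. C8 is joined to C9, carries a methyl group and is double-bonded to O10. In the other partner, C3 carries a methoxy group and is triply bonded to C2, which bears one hydrogen. Two bonds form, O10-C3 and C6-C2. The product as drawn has a six-membered ring.

As drawn, from left to right, this step is a [4+2] cycloaddition of an alpha-oxoketene with an alkyne to a 4H-pyran-4-one.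

The forecaster reasoned that the methoxy group on C3 would push electron density onto C2. It also expected C6 to be strongly electrophilic. The forecaster thought that this pairing would lower the barrier. It judged that the methyl and acetoxymethyl groups would be spectators. For the reaction energy, the forecaster expected a negative value. It reasoned that one pi bond of the ketene and one of the alkyne would be consumed and that two new bonds would be made. It also expected relief of the cumulated ketene unit and stabilization from the conjugated product ring.

Now for the numbers, and for all of them, the level is ωB97M-V/def2-TZVP//B3LYP-D3(BJ)/def2-SVP in the gas phase and the energies are given in electronic energy, unless something else is named; a barrier is counted from the separated molecules. The calculation gives a 12.2 kcal/mol barrier in electronic energy above the separated molecules at ωB97M-V/def2-TZVP//B3LYP-D3(BJ)/def2-SVP in the gas phase. As to the height of this climb, the blind forecast of 12.0 kcal/mol for the barrier in electronic energy above the separated molecules at ωB97M-V/def2-TZVP//B3LYP-D3(BJ)/def2-SVP in the gas phase lies 0.2 kcal/mol under the calculated value and counts as a hit.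

One saddle point carries other figures too. Adding the zero-point term brings a 13.0 kcal/mol barrier in electronic energy with zero-point energy above the separated molecules at ωB97M-V/def2-TZVP//B3LYP-D3(BJ)/def2-SVP in the gas phase. Enthalpy comes out as a 12.5 kcal/mol barrier in enthalpy above the separated molecules at ωB97M-V/def2-TZVP//B3LYP-D3(BJ)/def2-SVP in the gas phase. Free energy enters with a 26.2 kcal/mol barrier in free energy (harmonic, 1 atm) above the separated molecules at ωB97M-V/def2-TZVP//B3LYP-D3(BJ)/def2-SVP in the gas phase. The treatment of the low modes is the next choice, and here the calculation has a 26.4 kcal/mol barrier in free energy (low modes after Grimme, 1 atm) above the separated molecules at ωB97M-V/def2-TZVP//B3LYP-D3(BJ)/def2-SVP in the gas phase. The last choice is the standard state. The standard state of a free energy for dissolved molecules is a fixed concentration, where that of a gas is a fixed pressure. On that footing the harmonic treatment has a 24.3 kcal/mol barrier in free energy (harmonic, 1 M) above the separated molecules at ωB97M-V/def2-TZVP//B3LYP-D3(BJ)/def2-SVP in the gas phase. The low-mode treatment then has a 24.5 kcal/mol barrier in free energy (low modes after Grimme, 1 M) above the separated molecules at ωB97M-V/def2-TZVP//B3LYP-D3(BJ)/def2-SVP in the gas phase.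

So far every count began at the separated molecules. The two partners also form a complex at the reactant end of the path, and that minimum is a starting point of its own. Counted from there, the saddle point stands at a 17.2 kcal/mol barrier in electronic energy above the complex of the two partners at ωB97M-V/def2-TZVP//B3LYP-D3(BJ)/def2-SVP in the gas phase. The free-energy count from that minimum comes to an 18.1 kcal/mol barrier in free energy (low modes after Grimme, 1 atm) above the complex of the two partners at ωB97M-V/def2-TZVP//B3LYP-D3(BJ)/def2-SVP in the gas phase.

How far apart do the two zeros lie on the geometry method? Counted from the complex of the two partners the barrier in electronic energy at B3LYP-D3(BJ)/def2-SVP in the gas phase is 7.1 kcal/mol higher than counted from the separated molecules. One caution: in a basis of this size each partner borrows the other's basis functions once the two are close, which lowers the complex and the transition state by a few kcal/mol against the separated molecules (basis-set superposition).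

Where does the step lead?

The step has a reaction energy of -69.5 kcal/mol in electronic energy between the separate, relaxed molecules of the two sides at ωB97M-V/def2-TZVP//B3LYP-D3(BJ)/def2-SVP in the gas phase. The blind forecast of -68.0 kcal/mol for the reaction energy in electronic energy between the separate, relaxed molecules of the two sides at ωB97M-V/def2-TZVP//B3LYP-D3(BJ)/def2-SVP in the gas phase lies 1.5 kcal/mol over the calculated value and counts as a hit. The path shows a reaction energy of -62.3 kcal/mol in electronic energy between the minima at the two ends of the path at ωB97M-V/def2-TZVP//B3LYP-D3(BJ)/def2-SVP in the gas phase. The geometry method gives a reaction energy of -65.5 kcal/mol in electronic energy between the minima at the two ends of the path at B3LYP-D3(BJ)/def2-SVP in the gas phase.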